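`C=C/[CH:5]=[CH:9]\[CH:1]=[CH:2]/[CH2:6]c1ccoc1>>C=C[CH2:5]/[CH:9]=[CH:1]\[CH:2]=[CH:6]\c1ccoc1`

`C=C/[CH:5]=[CH:9]\[CH:1]=[CH:2]/[CH2:6]c1cccc([N+](=O)[O-])c1>>C=C[CH2:5]/[CH:9]=[CH:1]\[CH:2]=[CH:6]\c1cccc([N+](=O)[O-])c1`

Taken from left to right as drawn, each of the two reactions is a [1,5]-sigmatropic hydrogen shift.

The two structures differ in one group, the one on C6. In the 3-furyl member it is a five-membered ring with one oxygen, joined to C6 through the ring carbon two ring bonds from that oxygen. In the 3-nitrophenyl member it is a six-membered carbon ring, with the nitro group on the ring carbon two ring bonds from the carbon joined to C6.

On the left-hand side of both reactions stands an open chain of seven carbons, with a vinyl group on C5, double bonds C9-C5 and C2-C1, and a methylene carbon C6 that holds H6 and the varied group. On the right-hand side stands a chain of the same seven carbons, now with C5 as the methylene carbon that holds H6.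

The right-hand side has the bond H6-C5, which the left-hand side lacks, and H6-C6 is gone. C6-C2 rises to a double bond, and so does C1-C9. C2-C1 drops to a single bond, and so does C9-C5.

The varied group stands directly on C6 on each side: on the left on the carbon that holds H6, on the right on a carbon of the double bond C6-C2. C5 lies four chain bonds from C6.

Structures are not part of the comparison: reactants and products are those optimised at B3LYP-D3(BJ)/def2-SVP for both levels; only the level changes; the reaction energies stay electronic and in the gas phase; lower means further towards the negative; at 1.0 kcal/mol or less apart, two reaction energies are too close to call; one definition serves both members: right-hand side less left-hand side, taken between the reactant and the product, each at its lowest located minimum.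

At B3LYP-D3(BJ)/def2-SVP the 3-furyl member shows a reaction energy of 0.1 kcal/mol, the 3-nitrophenyl member one of 0.9 kcal/mol; with a difference of 0.8 kcal/mol no lower member is named.

The 3-furyl member's reaction energy at B3LYP-D3(BJ)/def2-TZVP amounts to -0.2 kcal/mol, the 3-nitrophenyl member's to 0.9 kcal/mol: a difference of 1.1 kcal/mol, and the 3-furyl member lies lower.

The difference, the 3-nitrophenyl member's reaction energy less the 3-furyl member's, is what a formal exchange would cost or give: the 3-nitrophenyl member's reaction forwards together with the 3-furyl member's backwards.

As the level changes, the 3-furyl member's reaction energy shifts by -0.3 kcal/mol, the 3-nitrophenyl member's by 0.0 kcal/mol: the difference goes from +0.8 kcal/mol to +1.1 kcal/mol, a change of 0.3 kcal/mol.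

The count for this class covers 243 pairs built from 139 reactions: signs aside, the median is 0.4 kcal/mol for a reaction energy's shift and 0.3 kcal/mol for a difference's change, and 0.6 kcal/mol bounds the change in eight pairs out of ten; ranking is possible at B3LYP-D3(BJ)/def2-SVP for 143 pairs: at B3LYP-D3(BJ)/def2-TZVP the ranking comes out the same in 124, opposite in none, too close to call in 19; this pair is one of the pairs counted for the class.

If a pair is a new one of this class, estimate the difference at B3LYP-D3(BJ)/def2-TZVP by the one at B3LYP-D3(BJ)/def2-SVP; eight times out of ten the two lie within 0.6 kcal/mol; the ranking is kept in 124 of 143 ranked pairs; a difference changes by 0.3 kcal/mol in the median, a reaction energy on its own shifts by 0.4 kcal/mol: more, though not twice as much; the 0.6 kcal/mol reflects how the differences scatter, not how accurate either level is.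

This pair: a change of 0.3 kcal/mol in the difference, within the 0.6 kcal/mol that covers eight pairs in ten; the call is too close at B3LYP-D3(BJ)/def2-SVP; at B3LYP-D3(BJ)/def2-TZVP the lower reaction energy belongs to the 3-furyl member.

How often such an estimate holds was counted on some computed cases of the class; for further cases it may hold less often.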